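The bonds to be made and broken are read off this reaction: `C[S@:6]([CH2:1][CH3:5])=[N:7]S(=O)(=O)CC#N>>[CH2:5]=[CH2:1].C[S:6][NH:7]S(=O)(=O)CC#N`. The step drawn here, read from left to right, is a syn elimination of a sulfilimine over five centres, the nitrogen taking the beta hydrogen, giving an alkene and a sulfenamide. One bond has to be made: H5-N7 forms. Two have to be broken: H5-C5 breaks as H5 passes from C5 to N7, and C1-S6 breaks as the ethyl group leaves the sulfur. In the reactant, sulfur S6 carries a methyl group, an ethyl group and a double link to nitrogen N7. The ethyl group is joined to S6 through its methylene carbon C1, and its other end is the methyl carbon C5, which holds H5. N7 carries a sulfonyl group, and the sulfur of that group bears a methylene carbon with a cyano group on it. C5-C1 rises to a double bond, which gives ethene, with two hydrogens on each carbon. The second product is the sulfenamide: S6 holds the methyl group and a single link to N7, and N7 holds the former H5 and the sulfonyl group. S6 is drawn as a stereocentre in the reactant and as none in the product. Barriers are heights above the reactant at its lowest located minimum; every structure stays as optimised in the gas phase; a solvent model changes the energy alone; every barrier here is an electronic energy at B3LYP-D3(BJ)/def2-SVP. In the gas phase this step's barrier is 23.7 kcal/mol; in a conductor-like polarizable continuum model of acetonitrile it is 27.0 kcal/mol; that makes a shift of +3.3 kcal/mol. Among the steps counted for the class, 75 in all, a median shift of +3.2 kcal/mol is found, and a span of +1.2 kcal/mol to +4.6 kcal/mol for eight of ten; this step is one of the counted; it lies within that span. As for a further step of this class, to get the barrier in the conductor-like model of acetonitrile, add 3.2 kcal/mol to the one in the gas phase, plus or minus 2.0 kcal/mol, the span's greatest distance from the median; the margin tells how well the one medium's barrier can stand in for the other's, nothing on the continuum model's accuracy; more than half of the median shift is margin here (2.0 kcal/mol of 3.2 kcal/mol): the direction carries to a further step, the size much less so. This step's barrier by the rule is 23.7 kcal/mol plus 3.2 kcal/mol, which is 26.9 kcal/mol, beside 27.0 kcal/mol computed in the conductor-like model of acetonitrile, and that leaves 0.1 kcal/mol, inside the margin; the barrier in the gas phase, left as it is, lies 3.3 kcal/mol from the value computed in the conductor-like model of acetonitrile. With the geometries unchanged, a better level, ωB97M-V/def2-TZVP, gives this step a gas-phase barrier of 35.8 kcal/mol.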